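Take the reaction as drawn and read it along with me: `COC(=O)[C:1]#[N+:3][N-:4]C.COC[C:8]#[N:7]>>COC[c:8]1[n:4](C)[n:3][c:1](C(=O)OC)[n:7]1`. The step drawn here, read from left to right, is a 1,3-dipolar cycloaddition of a nitrile imine to a cyano group.

Which bonds have to be made and broken? You have two to make: C1-N7 and N4-C8. Which break? As drawn, no atom leaves its partner outright, but two triple bonds are lost: C1-N3 in the nitrile imine and N7-C8 in the cyano group. Each stands as a double bond in one drawing of the product ring.

What sits at the reacting atoms? In the nitrile imine, C1 carries a methyl ester group and is triple-bonded to N3, which bears the formal positive charge. N3 is joined to N4, which bears the formal negative charge and a methyl group. In the other molecule, N7 is the terminal nitrogen of the cyano group, and its carbon, C8, carries a methoxymethyl group. What comes out? A ring of five atoms runs C1, N3, N4, C8, N7 and closes at C1-N7, and it has no formal charges.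

The level is B3LYP-D3(BJ)/def2-SVP throughout, and the kind of energy is electronic; nothing was optimised in a solvent model: the gas-phase geometries are kept, and the energy in such a model is computed on them as they are; barriers are heights above the separated molecules. The barrier of this step is 3.2 kcal/mol in the gas phase, 6.3 kcal/mol in a conductor-like polarizable continuum model of acetonitrile, a shift of +3.1 kcal/mol with the change of medium. In the class as counted, 48 steps, the shift of the barrier has +3.7 kcal/mol as its median and +2.2 kcal/mol to +4.7 kcal/mol as the span of eight in ten; this step is one of the counted; it lies within that span. If a further step of this class is in question, the estimate of the barrier in the conductor-like model of acetonitrile is the value in the gas phase plus 3.7 kcal/mol; the margin that goes with the estimate is 1.5 kcal/mol, the farthest that the span runs from its median; the margin speaks of the shift alone and leaves open whether the continuum model is right. On the present step 3.2 kcal/mol plus 3.7 kcal/mol comes out at 6.9 kcal/mol, and the calculation in the conductor-like model of acetonitrile has 6.3 kcal/mol, a distance of 0.6 kcal/mol, inside the margin; the barrier in the gas phase, left as it is, lies 3.1 kcal/mol from the value computed in the conductor-like model of acetonitrile.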